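The reaction as drawn is `CCC[NH2+:4][BH3-:9].C[C@@H](Br)[CH:5]=[O:1]>>CCC[NH:4][BH2:9].C[C@@H](Br)[CH2:5][OH:1]`. The step drawn here, read from left to right, is a transfer of two hydrogens from an amine borane to a carbonyl group. On the left, N4 carries a propyl chain, H4 and one further hydrogen, and its fourth bond goes to B9, which bears H9 and two further hydrogens; N4 has a formal positive charge and B9 a formal negative one. The second molecule is an aldehyde: C5 bears one hydrogen, is double-bonded to O1 and is joined to a stereogenic carbon that carries a bromine atom and a methyl group. H4 passes from N4 to O1: H4-N4 breaks and H4-O1 forms. H9 passes from B9 to C5: B9-H9 breaks and H9-C5 forms. C5-O1 drops to a single bond. On the right, C5 is a methylene carbon bearing the former H9 and one further hydrogen, and O1 is a hydroxyl oxygen bearing the former H4. The boron-nitrogen product is drawn with no formal charges, with N4 bearing the propyl chain and one hydrogen and B9 bearing two hydrogens. Barriers are heights above the separated molecules; the level is B3LYP-D3(BJ)/def2-SVP throughout, and the kind of energy is electronic; a solvent model enters by single points alone, on the geometries optimised in the gas phase. From a conductor-like polarizable continuum model of acetonitrile to the SMD (solvation model based on density) continuum model of acetonitrile this step's barrier goes from 4.9 kcal/mol to 6.8 kcal/mol; the shift with the change of model is +1.9 kcal/mol. Across the 292 steps counted in this class, a median shift of +1.4 kcal/mol is found, and a span of +1.1 kcal/mol to +1.6 kcal/mol for eight of ten; this step, itself counted, lies above that span. When a further step of the class is taken up, the estimate of the barrier in the SMD model of acetonitrile is the value in the conductor-like model of acetonitrile plus 1.4 kcal/mol; the margin that goes with the estimate is 0.3 kcal/mol (so far does the span reach from its median); the margin speaks of the shift alone and leaves open whether either model is right. Carried out on this step, the rule gives 4.9 kcal/mol plus 1.4 kcal/mol, that is 6.3 kcal/mol, while the SMD model of acetonitrile gives 6.8 kcal/mol, so that 0.5 kcal/mol lies between the two, outside the margin; the barrier in the conductor-like model of acetonitrile, left as it is, lies 1.9 kcal/mol from the value computed in the SMD model of acetonitrile.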